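Let us start with what you can read straight off the drawings. Take the trifluoromethyl member as it is drawn: `FC(F)(F)C[C@@:8]1([Cl:9])[N:2]=[N:1]1>>FC(F)(F)C[C:8][Cl:9].[N:2]#[N:1]`. On C8 you find the chlorine Cl9 and a methylene carbon, and the other two bonds of C8 go to N1 and N2. Every reactant in this series holds a three-membered ring of two nitrogens and one carbon.

What must happen across the arrow? C8-N2 breaks and C8-N1 breaks, in the same step. The two nitrogens leave as `[N:2]#[N:1]`, and N2-N1, a double bond in the ring, is drawn as a triple bond in that molecule. The carbon left behind bears its chlorine and its methylene neighbour: `FC(F)(F)C[C]Cl`. Two bonds break, and the drawn structures show no new bond between separate atoms.

What differs, then? One group, and it never touches the ring. In `CC(C)(C)C[C:8]1([Cl:9])[N:2]=[N:1]1` the tert-butyl group, in `CC(=O)C[C:8]1([Cl:9])[N:2]=[N:1]1` the acetyl group and in `CC[C:8]1([Cl:9])[N:2]=[N:1]1` the methyl group stand where the trifluoromethyl group stands in the drawing you began with. In every member that group is bonded to the methylene carbon, and the methylene carbon is bonded to C8. You can see, then, that the variation has one carbon between it and the ring.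

How would you sort the four by eye? Three members carry a group whose central carbon bears three like neighbours: three fluorines in the trifluoromethyl group, three methyl groups in the tert-butyl group, three hydrogens in the methyl group. The acetyl group stands on its own: the carbon attached to the methylene carbon is double-bonded to an oxygen and also holds a methyl group.

Three questions are now open, and you should keep them apart. How high is the barrier to losing the two nitrogens in each member? What does the whole step cost from start to finish? And what does the ring look like at the top of the climb?

Start with the climb. Energies are given in electronic energy at ωB97M-V/def2-TZVP//B3LYP-D3(BJ)/def2-SVP in the gas phase, unless something else is named, and a barrier is counted from the reactant at its lowest located minimum. For the opening of the ring, the calculation lines the members up, in rising order of the barrier in electronic energy above the reactant at its lowest located minimum at ωB97M-V/def2-TZVP//B3LYP-D3(BJ)/def2-SVP in the gas phase: the methyl member, 35.0 kcal/mol, and the tert-butyl member, 35.0 kcal/mol, and the trifluoromethyl member, 35.5 kcal/mol, and the acetyl member, 35.6 kcal/mol, about the same. Between them lies a range of 0.6 kcal/mol between the lowest and the highest value of the barrier in electronic energy above the reactant at its lowest located minimum at ωB97M-V/def2-TZVP//B3LYP-D3(BJ)/def2-SVP in the gas phase in the series.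

Next, the cost of the whole step, from the ring to the two separate products. In the calculation, in rising order of the reaction energy in electronic energy between the separate, relaxed molecules of the two sides at ωB97M-V/def2-TZVP//B3LYP-D3(BJ)/def2-SVP in the gas phase: the tert-butyl member, 6.7 kcal/mol, and the acetyl member, 7.5 kcal/mol, about the same; the methyl member, 8.7 kcal/mol, and the trifluoromethyl member, 9.2 kcal/mol, about the same.

Now go to the top of the climb and look at the ring itself. By bond order is meant the Wiberg bond order in the IAO basis, by charge the IAO charge, at B3LYP-D3(BJ)/def2-SVP. Where along the path does the saddle point stand? The transition state is central in all four members. How far have the two breaking bonds come there? On average the two breaking bonds stand at 42% of their change in bond order at the transition state of the trifluoromethyl member, and on average the two breaking bonds stand at 42% of their change in bond order at the transition state of the tert-butyl member. For the other two, on average the two breaking bonds stand at 42% of their change in bond order at the transition state of the acetyl member, and on average the two breaking bonds stand at 41% of their change in bond order at the transition state of the methyl member.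

And how evenly do C8-N1 and C8-N2 change? The optimised structures have a synchronicity of 0.84 at the transition state of the trifluoromethyl member and a synchronicity of 0.85 at the transition state of the tert-butyl member. Beside these stand a synchronicity of 0.85 at the transition state of the acetyl member and a synchronicity of 0.84 at the transition state of the methyl member.

One more quantity remains for you to look at: the charges on the three ring atoms. Begin with the carbon. Computed for the saddle points are C8 with a charge of -0.07 e at the transition state of the trifluoromethyl member and C8 with a charge of -0.07 e at the transition state of the acetyl member. With them go C8 with a charge of -0.06 e at the transition state of the tert-butyl member and C8 with a charge of -0.05 e at the transition state of the methyl member. What about the two nitrogens, each taken on its own? Look at N2: in rising order of the charge on N2 at the transition state: the trifluoromethyl member, -0.05 e; the acetyl member, 0.01 e, and the methyl member, 0.01 e, and the tert-butyl member, 0.01 e, about the same. Then look at N1: in rising order of the charge on N1 at the transition state: the methyl member, -0.07 e, and the tert-butyl member, -0.07 e, and the acetyl member, -0.06 e, about the same; the trifluoromethyl member, 0.01 e.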